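What did the forecaster have to go on? It saw the open chain `N/[C:8]([C:4](O)=[CH2:5])=[CH:2]\O` and the ring `N[C:8]1=[C:4](O)[CH2:5][C@H:2]1O`, the list of bonds that change, and the method and medium to be used. It saw no energy, no distance and no bond order.

The drawn structures already say what has to happen. C5, C4, C8 and C2 make a chain of four carbon atoms with a double bond at each end. C2-C5 forms, so a ring of four atoms closes. C4-C5 drops to a single bond, C8-C2 drops to a single bond, and C4-C8 rises to a double bond. The amino group stays on C8, one hydroxyl group on C4 and the other on C2.

Where on the path would the saddle point lie? The forecaster reasoned that the ring should lie above the open chain in energy. It reasoned that the small ring would cost energy and that the chain would give up its conjugation. The forecaster concluded that the transition state should therefore be late, with the two ends already turned toward each other. The C2-C5 separation was expected to be closer to a bond than to a mere contact.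

How high would the climb be? The forecaster thought that the unsubstituted ring closure of this kind should be a demanding step. It reasoned that the hydroxyl group on C2 would take something off that value.

What has to be known to test the geometry? The separation of the two chain ends comes to mind at once. The calculation gives a C2-C5 distance of 2.16 Å at the transition state, and the closed ring has a C2-C5 distance of 1.58 Å at the product end of the path.

How far has the bonding gone at that point? A convention is needed here: charges are IAO charges and bond orders are Wiberg bond orders in the IAO basis, at B3LYP-D3(BJ)/def2-SVP. The calculation finds a bond order of 0.53 for C2-C5 at the transition state, and C2-C5 has covered 53% of the way to its product bond order. Around the rest of the ring it finds a bond order of 1.29 for C4-C5, a bond order of 1.44 for C4-C8 and a bond order of 1.22 for C8-C2. As for the course of events, along the path the bonds change in one stage.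

Now the energies, and again a convention: barriers are counted from the minimum at the reactant end of the path; unless something else is named they are given in electronic energy, in the gas phase, at M06-2X/def2-TZVP//B3LYP-D3(BJ)/def2-SVP. The calculation gives a barrier of 41.3 kcal/mol in electronic energy above the minimum at the reactant end of the path at M06-2X/def2-TZVP//B3LYP-D3(BJ)/def2-SVP in the gas phase. For the ring against the open chain it gives a reaction energy of 10.3 kcal/mol in electronic energy between the minima at the two ends of the path at M06-2X/def2-TZVP//B3LYP-D3(BJ)/def2-SVP in the gas phase.

What became of each guess? On the height of the climb, the blind forecast of 40.0 kcal/mol for the barrier in electronic energy above the minimum at the reactant end of the path at M06-2X/def2-TZVP//B3LYP-D3(BJ)/def2-SVP in the gas phase came out 1.3 kcal/mol too low, which counts as a hit. On the separation of the chain ends, the blind forecast of 2.15 Å for C2-C5 at the transition state came out 0.01 Å too short, which counts as a hit. On the place of the saddle point along the path, the blind forecast that the transition state would be late does not hold: this is a central transition state.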